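The step to assess is this one: `[Pd+:1]<-1([CH2:6][CH2:4]c2nc3c(c(NC)n2)ncn3[C@@H]2O[C@@H]([C@H]([C@H]2O)O)C(=O)NC)<-[P:2](C)(CC[P:5]1(C)C)C>>[PdH+:1]<-1<-2(<-[P:2](C)(CC[P:5]2(C)C)C)<-[CH2:6]=[CH:4]1c1nc(c2ncn(c2n1)[C@H]1[C@@H]([C@H](O)[C@@H](C(=O)NC)O1)O)NC`

Begin at the far end, at the methyl amide on a five-membered sugar ring. That ring holds one oxygen and carries two hydroxyl groups, and the other carbon beside its oxygen joins a ring nitrogen of a purine. The purine bears a methylamino group on its six-membered ring, and the carbon between the two nitrogens of that ring carries C4. C4 holds H4 and joins C6, and C6 is bonded to Pd1. Across the metal stand P2 and P5, each with two methyl groups, tied by a two-carbon bridge into a five-membered ring with Pd1.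

In the starting complex Pd1 holds bis(dimethylphosphino)ethane. An arrow in the drawing marks a ligand atom that lends electrons to the metal, and arrows from neighbouring carbons stand for one side-on hold. The source of both geometries and energies is OrbMol v2, which is a neural network potential. The whole bears one positive charge in all, with no counterion. At the start H4 and C4 are held by Pd1 in an agostic contact, which the drawing omits. The step is a beta-hydride elimination at cationic palladium. By the drawing, Pd1-H4 forms, and C4-H4 breaks; C4 joins Pd1 as part of the bound alkene. At the start C6 stands across Pd1 from P5, at the end the former H4 from P2; rearranged forms were not computed.

A forecast came first. The forecaster had a note on the starting form, the drawing and the kind of step, and no number. It reasoned that the start was already a strongly agostic cation, with the hydrogen held on the palladium and the C4-H4 bond stretched, so most of the cost of bringing the hydrogen to the metal had been paid, leaving a short migration with little movement of the heavy atoms. A tight, strongly donating chelate on a cationic late metal pointed to a small barrier, and the product, a hydride with a side-on alkene, looked slightly uphill, as the hydride lay across from a phosphorus, or nearly so, and both were mistakenly said to compete for the metal's electrons, when in fact they compete to donate into the same metal orbital. The purine was judged to help a little by conjugating with the forming double bond, yet, being electron-poor and bulky, it weakened the alkene's donation, hindered its hold at the substituted carbon and drew hydridic character from C4-H4, which slightly raised the barrier relative to a simple alkyl. The sugar was taken as remote, with only a small conformational effect. The forecaster therefore committed to an easy reverse insertion and a somewhat late saddle point, with the palladium-hydrogen contact already nearly a full hydride bond and the carbon-hydrogen bond well stretched.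

How far has the hydrogen travelled at the saddle point? C4-H4 is 1.19 Å at the start and 1.69 Å in the transition state. The guess for C4-H4 at the transition state, 1.48 Å, proved 0.21 Å too short. Pd1-H4 is 1.60 Å at the saddle point and 1.58 Å at the end. For Pd1-H4 at the saddle point the forecast was 1.63 Å, 0.03 Å too long. Pd1-C4 is 2.32 Å at the start and 2.26 Å at the transition state. Pd1-C6 stands at 2.15 Å at the saddle, against 2.03 Å at the start and 2.27 Å at the end. C6-C4 moves from 1.50 Å at the start to 1.41 Å in the transition structure and to 1.37 Å at the end. Pd1-P5 is 2.35 Å at the start, 2.28 Å at the saddle point and 2.23 Å at the end. Pd1-P2 runs from 2.25 Å at the start to 2.32 Å at the saddle and to 2.35 Å at the end.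

OrbMol v2 was fitted to ωB97M-V/def2-TZVPD, and a small network trained at that level on like steps corrected the electronic energies. Zero-point energy is left out of the electronic energies, while a hydrogen moves in this step. Values are gas-phase electronic energy, counted from the starting minimum, save where noted. The step crosses a barrier of 5.0 kcal/mol in electronic energy. The path started from a single starting conformer. The guess of 5.0 kcal/mol for the barrier in electronic energy met the computed value. The second minimum sits 2.0 kcal/mol above the first in electronic energy. For the end minus the start in electronic energy the forecast stood at 2.5 kcal/mol, 0.5 kcal/mol too high. The step then carries a barrier of 4.2 kcal/mol in free energy (298 K, one atmosphere, Grimme's treatment of low modes). In free energy at 298 K, end minus start is 1.5 kcal/mol. Thermal terms stem from the potential without the correction.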